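`CC[N+:2](=[CH2:6])[O-:1].Clc1ccc([C:9]#[CH:5])cc1>>CC[N:2]1[CH2:6][CH:5]=[C:9](c2ccc(Cl)cc2)[O:1]1`

`CC[N+:2](=[CH2:6])[O-:1].FC(F)[C:9]#[CH:5]>>CC[N:2]1[CH2:6][CH:5]=[C:9](C(F)F)[O:1]1`

Read from left to right, both reactions drawn here are of one class: each is a 1,3-dipolar cycloaddition of a nitrone to an alkyne.

Both reactions start from the same nitrone. In it, C6, a methylene end, is double-bonded to N2; N2 carries an ethyl group and a formal positive charge; and O1, bonded to N2, carries a formal negative charge. The partner in each case is a terminal alkyne, with a triple bond between C5, which bears the hydrogen, and C9, which bears the substituent. In both reactions two bonds form: C6-C5 and O1-C9. C6-N2 drops to a single bond, and C5-C9 is a double bond in the product. Every pair of atoms bonded in the reactants stays bonded in the product. The one group that is changed stands on C9, an atom that gains a bond. In the 4-chlorophenyl member it is a benzene ring with chlorine on the ring carbon opposite the link to C9. In the difluoromethyl member it is a single carbon bearing two fluorines and one hydrogen. Each product is a ring of five atoms, running O1, N2, C6, C5, C9, and the two products differ in the group on C9 alone.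

Each structure is the one optimised at B3LYP-D3(BJ)/def2-SVP, whatever the level of its energy; at 1.0 kcal/mol or less a gap counts as too close to call; both members' barriers are counted from the separated molecules; electronic energy and the gas phase hold for every barrier here. The 4-chlorophenyl member comes to a barrier of 6.8 kcal/mol at B3LYP-D3(BJ)/def2-SVP, the difluoromethyl member to one of 3.1 kcal/mol, a gap of 3.7 kcal/mol with the difluoromethyl member as the lower. The 4-chlorophenyl member's barrier stands at 12.6 kcal/mol and the difluoromethyl member's at 8.7 kcal/mol at ωB97M-V/def2-TZVP; the difluoromethyl member's is the lower by 3.9 kcal/mol. Between B3LYP-D3(BJ)/def2-SVP and ωB97M-V/def2-TZVP the two barriers move by +5.8 kcal/mol (the 4-chlorophenyl member) and +5.6 kcal/mol (the difluoromethyl member); taken as the difluoromethyl member's barrier less the 4-chlorophenyl member's, the gap is -3.7 kcal/mol at B3LYP-D3(BJ)/def2-SVP and -3.9 kcal/mol at ωB97M-V/def2-TZVP, a move of 0.2 kcal/mol. For the 258 pairs counted in this class, which 264 reactions make up, the median size of a barrier's move is 4.9 kcal/mol, that of a gap's move 0.5 kcal/mol; 1.0 kcal/mol or less holds for eight of ten gaps; 180 of the pairs have a gap that is called at B3LYP-D3(BJ)/def2-SVP: at ωB97M-V/def2-TZVP the order is kept in 148 of these, turned round in 1 and too close to call in 31; this pair is among those counted. Should a further pair of this class come up, the gap at B3LYP-D3(BJ)/def2-SVP carries over to ωB97M-V/def2-TZVP as it is, within 1.0 kcal/mol in eight cases of ten; a barrier by itself moves by 4.9 kcal/mol in the median, at least twice as far as a gap (0.5 kcal/mol); these numbers are on the change of level alone, not on how true either level is. For this pair the gap's move is 0.2 kcal/mol: within the 1.0 kcal/mol of eight in ten; the pair's order holds: the difluoromethyl member has the lower barrier at B3LYP-D3(BJ)/def2-SVP and at ωB97M-V/def2-TZVP.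

How often such an estimate holds was counted on some computed cases of the class; for further cases it may hold less often.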